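Notes on the bonds made and broken, named by their atom labels, in this step: `[BH3-:9][NH3+:8].C[C:5](C)=[N:4]c1ccc(C#N)cc1>>[BH2:9][NH2:8].C[CH:5](C)[NH:4]c1ccc(C#N)cc1`. As drawn, from left to right, this step is a transfer of two hydrogens from an amine borane to an imine. On the product side, H8-N4 and H9-C5 are new bonds; H8-N8 and B9-H9 are lost. H8 passes from N8 to N4, and H9 passes from B9 to C5. C5-N4 drops to a single bond. Now the molecules, left side to start with. The amine borane is `[BH3-:9][NH3+:8]`: boron and nitrogen joined at B9-N8, with a formal minus on B9 and a formal plus on N8. B9 carries three hydrogens, H9 among them, and N8 carries three, H8 among them. The imine is `C[C:5](C)=[N:4]c1ccc(C#N)cc1`: C5 is double-bonded to N4 and carries two methyl groups, while N4 carries a benzene ring with a cyano group para to it. On the right, the boron product is `[BH2:9][NH2:8]`, drawn with two hydrogens on B9, two on N8, and both of these atoms uncharged. The other product is `C[CH:5](C)[NH:4]c1ccc(C#N)cc1`: C5 now carries the former H9 beside its two methyl groups, and N4 carries the former H8 beside C5 and the ring. The two levels differ in how the energy is computed, not in the structures: the geometries are those of B3LYP-D3(BJ)/def2-SVP; each reaction energy is taken between the separate, relaxed molecules of the two sides; the comparison is of electronic energies in the gas phase. This step's reaction energy is -31.2 kcal/mol at M06-2X/def2-TZVP and -29.6 kcal/mol at ωB97M-V/def2-TZVP: the reaction energy shifts by +1.6 kcal/mol. Over 127 counted steps of this class, the same change of level shifts the reaction energy by +1.2 kcal/mol in the median, by +0.8 kcal/mol to +1.6 kcal/mol in eight of ten; among those counted, this step lies at the upper end of that span. On a further step of the class, add 1.2 kcal/mol to the value at M06-2X/def2-TZVP, and the result estimates that step's reaction energy at ωB97M-V/def2-TZVP; 0.4 kcal/mol is the margin, as far as that span reaches from the median; the margin tells how well the one level can stand in for the other in this class, not how accurate either is. Applied to this step, the rule turns -31.2 kcal/mol into -30.0 kcal/mol (plus 1.2 kcal/mol); at ωB97M-V/def2-TZVP the calculation gives -29.6 kcal/mol; the two values lie 0.4 kcal/mol apart, inside the margin.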